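The structures of `C[C:2]1=[N+:1]([O-:7])CCC1.c1cc([C:5]#[CH:6])co1>>C[C@:2]12CCC[N:1]1[O:7][CH:6]=[C:5]2c1ccoc1` fix what there is to discuss. In the nitrone, N1 carries O7 and a formal positive charge, O7 carries the formal negative charge, and C2, doubly bonded to N1, bears a methyl group and a methylene of the ring. The nitrone ring has five atoms, three of them methylene groups. In the other partner, C5 bears a furan ring and C6 bears one hydrogen, with a triple bond between them. Two bonds form, C2-C5 and O7-C6. C2-N1 drops to a single bond, and C5-C6 is drawn as a double bond in the product. C2 keeps its methyl group and becomes a drawn stereocentre. The product is a bicycle of two five-membered rings that share one bond, with the furan ring as a substituent on the alkene carbon.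

As drawn, from left to right, this step is a 1,3-dipolar cycloaddition of a nitrone to an alkyne.

How high is the saddle point that lies between these structures? And when one saddle point can be counted in several kinds of energy and at several levels, which number is meant by the barrier, and how far apart do the candidates lie?

The reference is the setting, unless another is named: electronic energy, ωB97M-V/def2-TZVP//B3LYP-D3(BJ)/def2-SVP, the gas phase, with a barrier measured from the separated molecules. The bare electronic energy is the place to begin, and on that footing the calculation finds a barrier that comes to 13.2 kcal/mol above the separated molecules, in electronic energy at ωB97M-V/def2-TZVP//B3LYP-D3(BJ)/def2-SVP in the gas phase.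

Zero-point energy is the vibrational energy that a molecule keeps even in its lowest vibrational state. Counting this term gives a barrier that comes to 14.5 kcal/mol above the separated molecules, in electronic energy with zero-point energy at ωB97M-V/def2-TZVP//B3LYP-D3(BJ)/def2-SVP in the gas phase. Enthalpy comes next, with a barrier that comes to 13.8 kcal/mol above the separated molecules, in enthalpy at ωB97M-V/def2-TZVP//B3LYP-D3(BJ)/def2-SVP in the gas phase. The turn to free energy brings a barrier that comes to 27.9 kcal/mol above the separated molecules, in free energy (harmonic, 1 atm) at ωB97M-V/def2-TZVP//B3LYP-D3(BJ)/def2-SVP in the gas phase. The low modes are the next thing to vary, and the calculation arrives at a barrier that comes to 28.6 kcal/mol above the separated molecules, in free energy (low modes after Grimme, 1 atm) at ωB97M-V/def2-TZVP//B3LYP-D3(BJ)/def2-SVP in the gas phase. The standard state remains. For the harmonic treatment the result is a barrier that comes to 26.0 kcal/mol above the separated molecules, in free energy (harmonic, 1 M) at ωB97M-V/def2-TZVP//B3LYP-D3(BJ)/def2-SVP in the gas phase. For the low-mode treatment it is a barrier that comes to 26.7 kcal/mol above the separated molecules, in free energy (low modes after Grimme, 1 M) at ωB97M-V/def2-TZVP//B3LYP-D3(BJ)/def2-SVP in the gas phase.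

The geometries stay as they are for the next comparison. With the saddle point and the minima on both sides kept as optimised at B3LYP-D3(BJ)/def2-SVP, the barrier in electronic energy above the separated molecules in the gas phase comes to 8.8 kcal/mol at B3LYP-D3(BJ)/def2-SVP, 8.2 kcal/mol at B3LYP-D3(BJ)/6-31G(d), 12.9 kcal/mol at M06-2X/6-311+G(d,p), 14.9 kcal/mol at M06-2X/def2-TZVP and 13.2 kcal/mol at ωB97M-V/def2-TZVP. Set against the geometry's own level, in electronic energy in the gas phase, the change from B3LYP-D3(BJ)/def2-SVP to B3LYP-D3(BJ)/6-31G(d)//B3LYP-D3(BJ)/def2-SVP moves the barrier, counted from the separated molecules, by 0.6 kcal/mol: the two values count as about the same. With a different functional in place, in electronic energy in the gas phase, the change from B3LYP-D3(BJ)/def2-SVP to M06-2X/6-311+G(d,p)//B3LYP-D3(BJ)/def2-SVP raises the barrier, counted from the separated molecules, by 4.1 kcal/mol. For that functional with another basis set, in electronic energy in the gas phase, the change from B3LYP-D3(BJ)/def2-SVP to M06-2X/def2-TZVP//B3LYP-D3(BJ)/def2-SVP raises the barrier, counted from the separated molecules, by 6.1 kcal/mol.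

The path ends in the bicycle. The step has a -36.1 kcal/mol reaction energy between the minima at the two ends of the path, in electronic energy at B3LYP-D3(BJ)/def2-SVP in the gas phase. The calculation also finds a -39.1 kcal/mol reaction energy between the minima at the two ends of the path, in electronic energy at ωB97M-V/def2-TZVP//B3LYP-D3(BJ)/def2-SVP in the gas phase.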